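`CC(C)O[c:9]1[c:11]([O:12][CH2:13][CH:8]=[CH2:6])[cH:5][cH:7][cH:4][cH:10]1`

The bonds to account for are C9-C6, which has to form, and O12-C13, which has to break. The step as drawn: `CC(C)O[c:9]1[c:11]([O:12][CH2:13][CH:8]=[CH2:6])[cH:5][cH:7][cH:4][cH:10]1>>CC(C)O[C@:9]1([CH2:6][CH:8]=[CH2:13])[C:11](=[O:12])[CH:5]=[CH:7][CH:4]=[CH:10]1`. The step drawn here, read from left to right, is a Claisen-type [3,3]-sigmatropic rearrangement of an allyl vinyl or allyl aryl ether, sulfide or amine.

O12 sits on C11 and carries the allyl chain of C13, C8 and C6, while the neighbouring ring carbon C9 bears the isopropoxy group. What else must change? C11-O12 rises to a double bond. C13-C8 rises to a double bond, and C8-C6 drops to a single bond. In the product, C9 bears both the isopropoxy group and the allyl chain.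

The saddle point and the minima on both sides were optimised at B3LYP-D3(BJ)/def2-SVP in the gas phase. At that saddle point six of the labelled atoms form a ring, in a boat shape, and a bond that changes lies outside it. Every other level here is a single point on those structures. So what has to be known? How high is the saddle point, and how far does that number differ from level to level?

Energies are given in electronic energy at B3LYP-D3(BJ)/def2-SVP in the gas phase and a barrier is counted from the reactant at its lowest located minimum, unless something else is named. The geometry's own level puts the step at a 34.4 kcal/mol barrier above the reactant at its lowest located minimum, in electronic energy at B3LYP-D3(BJ)/def2-SVP in the gas phase. What does a second functional on the same basis set give? The calculation arrives at a 39.0 kcal/mol barrier above the reactant at its lowest located minimum, in electronic energy at PBE0-D3(BJ)/def2-SVP//B3LYP-D3(BJ)/def2-SVP in the gas phase. A third functional on that basis set brings a 43.2 kcal/mol barrier above the reactant at its lowest located minimum, in electronic energy at ωB97X-D/def2-SVP//B3LYP-D3(BJ)/def2-SVP in the gas phase. That same functional on another basis set carries a 40.0 kcal/mol barrier above the reactant at its lowest located minimum, in electronic energy at ωB97X-D/6-311+G(d,p)//B3LYP-D3(BJ)/def2-SVP in the gas phase. Two further levels share a third basis set. One of them delivers a 42.0 kcal/mol barrier above the reactant at its lowest located minimum, in electronic energy at ωB97M-V/def2-TZVP//B3LYP-D3(BJ)/def2-SVP in the gas phase. The other delivers a 43.7 kcal/mol barrier above the reactant at its lowest located minimum, in electronic energy at M06-2X/def2-TZVP//B3LYP-D3(BJ)/def2-SVP in the gas phase.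

And the product: what separates it from the reactant at these levels? The geometry's own level returns a reaction energy that comes to 12.9 kcal/mol between the reactant and the product, each at its lowest located minimum, in electronic energy at B3LYP-D3(BJ)/def2-SVP in the gas phase. Next stands a reaction energy that comes to 13.8 kcal/mol between the reactant and the product, each at its lowest located minimum, in electronic energy at PBE0-D3(BJ)/def2-SVP//B3LYP-D3(BJ)/def2-SVP in the gas phase. Then comes a reaction energy that comes to 12.0 kcal/mol between the reactant and the product, each at its lowest located minimum, in electronic energy at ωB97X-D/def2-SVP//B3LYP-D3(BJ)/def2-SVP in the gas phase. The other basis set brings a reaction energy that comes to 9.4 kcal/mol between the reactant and the product, each at its lowest located minimum, in electronic energy at ωB97X-D/6-311+G(d,p)//B3LYP-D3(BJ)/def2-SVP in the gas phase. The remaining two levels supply a reaction energy that comes to 10.8 kcal/mol between the reactant and the product, each at its lowest located minimum, in electronic energy at ωB97M-V/def2-TZVP//B3LYP-D3(BJ)/def2-SVP in the gas phase. Beside it stands a reaction energy that comes to 14.7 kcal/mol between the reactant and the product, each at its lowest located minimum, in electronic energy at M06-2X/def2-TZVP//B3LYP-D3(BJ)/def2-SVP in the gas phase.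

How far does each barrier stand from the one at the geometry's own level? Taking the levels in the same order, from B3LYP-D3(BJ)/def2-SVP to PBE0-D3(BJ)/def2-SVP//B3LYP-D3(BJ)/def2-SVP the barrier, counted from the reactant at its lowest located minimum, rises by 4.6 kcal/mol; both barriers are in electronic energy in the gas phase. Next, from B3LYP-D3(BJ)/def2-SVP to ωB97X-D/def2-SVP//B3LYP-D3(BJ)/def2-SVP the barrier, counted from the reactant at its lowest located minimum, rises by 8.8 kcal/mol; both barriers are in electronic energy in the gas phase. On the other basis set, from B3LYP-D3(BJ)/def2-SVP to ωB97X-D/6-311+G(d,p)//B3LYP-D3(BJ)/def2-SVP the barrier, counted from the reactant at its lowest located minimum, rises by 5.6 kcal/mol; both barriers are in electronic energy in the gas phase. Then, from B3LYP-D3(BJ)/def2-SVP to ωB97M-V/def2-TZVP//B3LYP-D3(BJ)/def2-SVP the barrier, counted from the reactant at its lowest located minimum, rises by 7.6 kcal/mol; both barriers are in electronic energy in the gas phase. Last, from B3LYP-D3(BJ)/def2-SVP to M06-2X/def2-TZVP//B3LYP-D3(BJ)/def2-SVP the barrier, counted from the reactant at its lowest located minimum, rises by 9.3 kcal/mol; both barriers are in electronic energy in the gas phase.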